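Let us start with what the drawing gives us. The diene `Cl[C:8]1=[CH:4]C[CH:2]=[CH:3]1` is a five-membered ring: C8 carries the chlorine and is doubly bonded to C4, C3 is doubly bonded to C2, and one methylene group links C4 and C2 on the other side. Its partner `O=[N+]([O-])[CH:1]=[CH2:9]` is a two-carbon alkene: C1 bears the nitro group, and C9 is the plain methylene end.

Now we look at the product, `O=[N+]([O-])[C@H:1]1[C@@H:4]2C[C@@H:2]([CH:3]=[C:8]2Cl)[CH2:9]1`. The termini of the diene are C4 and C2. The bond C4-C1 forms, and the bond C2-C9 forms. That puts the nitro-bearing carbon C1 on C4, the terminus that sits next to the chlorinated C8, and the methylene end C9 on C2. Inside the diene, C4-C8 drops to a single bond and C3-C2 drops to a single bond, while C8-C3 rises to a double bond. In the alkene, C1-C9 drops to a single bond. The chlorine therefore ends up on the new double bond of a bicyclic product, and the old methylene group becomes the one-carbon bridge.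

At the saddle point the reacting atoms form a ring of six atoms, and the approach is endo. This saddle point and the minima on both sides of it were optimised at B3LYP-D3(BJ)/def2-SVP; every other level we write up is a single point on those structures.

What do we want to know? How high is the barrier at the geometry's own level? What does each of the other levels make of that barrier? And what do they make of the reaction energy?

Before any number goes on the board, the convention: energies are given in electronic energy at B3LYP-D3(BJ)/def2-SVP in the gas phase, unless something else is named, and a barrier is counted from the separated molecules.

For the barriers we go one name after another, and with the saddle point and the minima on both sides kept as optimised at B3LYP-D3(BJ)/def2-SVP, the barrier in electronic energy above the separated molecules in the gas phase comes to 5.5 kcal/mol at B3LYP-D3(BJ)/def2-SVP, 3.1 kcal/mol at PBE0-D3(BJ)/def2-SVP, 9.9 kcal/mol at ωB97X-D/def2-SVP and 14.1 kcal/mol at ωB97X-D/def2-TZVP.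

Next, the reaction energies in that order of levels. The geometry's own level yields a -32.4 kcal/mol reaction energy in electronic energy between the separate, relaxed molecules of the two sides at B3LYP-D3(BJ)/def2-SVP in the gas phase. The single point that comes next has a -42.2 kcal/mol reaction energy in electronic energy between the separate, relaxed molecules of the two sides at PBE0-D3(BJ)/def2-SVP//B3LYP-D3(BJ)/def2-SVP in the gas phase. Then we write a -38.6 kcal/mol reaction energy in electronic energy between the separate, relaxed molecules of the two sides at ωB97X-D/def2-SVP//B3LYP-D3(BJ)/def2-SVP in the gas phase. The last entry is a -31.7 kcal/mol reaction energy in electronic energy between the separate, relaxed molecules of the two sides at ωB97X-D/def2-TZVP//B3LYP-D3(BJ)/def2-SVP in the gas phase.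

Now the shifts of the barrier against the geometry's own level. We find that going from B3LYP-D3(BJ)/def2-SVP to PBE0-D3(BJ)/def2-SVP//B3LYP-D3(BJ)/def2-SVP, in electronic energy in the gas phase, lowers the barrier, counted from the separated molecules, by 2.4 kcal/mol. For the next level, going from B3LYP-D3(BJ)/def2-SVP to ωB97X-D/def2-SVP//B3LYP-D3(BJ)/def2-SVP, in electronic energy in the gas phase, raises the barrier, counted from the separated molecules, by 4.4 kcal/mol. And for the last one, going from B3LYP-D3(BJ)/def2-SVP to ωB97X-D/def2-TZVP//B3LYP-D3(BJ)/def2-SVP, in electronic energy in the gas phase, raises the barrier, counted from the separated molecules, by 8.6 kcal/mol.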